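We start with what the forecaster saw: the structures, the bonds that change, the level, the medium and the question asked. It saw no number from the calculation. Let us put the step on the board: `CC(C)(C)[S@@:3](=[O:4])[S:7][CH2:1]c1ccc(F)cc1>>CC(C)(C)[S:3][OH:4].Fc1ccc([CH:1]=[S:7])cc1`

As drawn, from left to right, this step is a syn elimination of a thiosulfinate over five centres, giving a thiocarbonyl compound and a sulfenic acid.

Let us read the left side. S3 carries a tert-butyl group, the oxygen O4 and the sulfur S7. S7 is joined to C1, and C1 bears H1 and a para-fluorophenyl ring. On the right, the former H1 sits on O4, S3 has parted from S7, and C1 and S7 form the thiocarbonyl unit. As drawn, H1-O4 forms, while H1-C1 and S7-S3 break. C1-S7 rises to a double bond and S3-O4 drops to a single bond. Walking round the reacting atoms from O4 through S3, S7 and C1 to H1 and back to O4, we count a ring of five atoms at the transition state.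

Now the forecaster's line of thought. The forecaster pictured O4 as an internal base pulling H1 off C1. It reasoned that a long, weak sulfur-sulfur bond should stretch easily. The forecaster thought that the aromatic ring should help the departing thiocarbonyl fragment by conjugation. It also argued that neither product should be especially stable. The forecaster expected the ring to bend the hydrogen transfer somewhat. It weighed these points against one another and judged that they should give one definite figure for the barrier. For the saddle point, the forecaster expected H1-O4 to remain stretched beyond its final value. It expected S7-S3 to be clearly extended from its starting length. The forecaster concluded that bond making and bond breaking should be balanced, so the transition state should sit centrally between reactant and product.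

We can now go to the calculation. The level is ωB97X-D/def2-TZVP//B3LYP-D3(BJ)/def2-SVP in the gas phase, the energies are given in electronic energy with zero-point energy and a barrier is counted from the reactant at its lowest located minimum, unless something else is named.

The climb comes out as a barrier of 21.8 kcal/mol above the reactant at its lowest located minimum, in electronic energy with zero-point energy at ωB97X-D/def2-TZVP//B3LYP-D3(BJ)/def2-SVP in the gas phase. The blind forecast of 27.0 kcal/mol for the barrier in electronic energy with zero-point energy above the reactant at its lowest located minimum at ωB97X-D/def2-TZVP//B3LYP-D3(BJ)/def2-SVP in the gas phase proved 5.2 kcal/mol too high.

Between the two sides of the equation stands a 16.4 kcal/mol reaction energy between the separate, relaxed molecules of the two sides, in electronic energy with zero-point energy at ωB97X-D/def2-TZVP//B3LYP-D3(BJ)/def2-SVP in the gas phase.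

We move on to the saddle point itself, which has a single imaginary frequency of 1338i cm-1. Which atoms carry that motion? H1-O4 makes up 49% of the stretching of the three forming and breaking bonds in the imaginary mode, and H1-C1 makes up 51% of the stretching of the three forming and breaking bonds in the imaginary mode. S7-S3 makes up 0% of the stretching of the three forming and breaking bonds in the imaginary mode.

We now walk through the lengths, beginning on the carbon side of the hydrogen. The reactant has H1-C1 at 1.10 Å at the reactant end of the path, and the saddle point has H1-C1 at 1.37 Å at the transition state. On the oxygen side, the optimised structure has H1-O4 at 1.23 Å. The forecast of 1.35 Å for H1-O4 proved 0.12 Å too long. Next along the path comes H1-O4 at 0.98 Å at the product end of the path.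

Let us cross the board to the sulfur-sulfur bond. The path opens with S7-S3 at 2.23 Å at the reactant end of the path, and the saddle point stands at S7-S3 at 2.55 Å at the transition state. The forecast of 2.70 Å for S7-S3 proved 0.15 Å too long, which counts as a hit.

Lengths alone give us no common scale across different bonds, and for that we want electronic measures. The bond orders are of Wiberg's kind, in the IAO basis and the charges are IAO charges, at B3LYP-D3(BJ)/def2-SVP.

What do the three drawn bonds look like at the saddle point? We write down a bond order of 0.45 for H1-O4 at the transition state, then a bond order of 0.43 for H1-C1, then a bond order of 0.45 for S7-S3. The bond order of H1-C1 at the transition state, 0.43, and that of S7-S3, 0.45, are about the same. The two remaining bonds of the ring carry a bond order of 1.31 for C1-S7 at the transition state and a bond order of 1.11 for S3-O4.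

Let us add the charges, one atom at a time, each with its starting value beside it. For the oxygen we note O4 with a charge of -0.80 e at the reactant end of the path, then O4 with a charge of -0.65 e at the transition state. For the sulfinyl sulfur the pair is S3 with a charge of 0.90 e at the reactant end of the path, then S3 with a charge of 0.66 e at the transition state. For the migrating hydrogen we have H1 with a charge of 0.17 e at the reactant end of the path, then H1 with a charge of 0.25 e at the transition state.

How far has each bond travelled? H1-O4 stands at 52% of its change in bond order, and H1-C1 stands at 55% of its change in bond order. S7-S3 stands at 46% of its change in bond order. H1-C1 and H1-O4 are about equally far along at the transition state, and along the path H1-C1 and H1-O4 change together. The path runs in one stage. The three forming and breaking bonds have made 51% of their change in bond order on average at the transition state.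

That leaves the place of the saddle point along the path: the blind forecast that the transition state would be central holds: the saddle point is central.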